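What can the structures as drawn settle, and what can they leave open? The reaction is `COC(=O)OC(C)(C)[C:4]#[CH:7].C[BH:9]C>>COC(=O)OC(C)(C)[C:4](=[CH2:7])[B:9](C)C`. C4 carries a carbon with two methyl groups and the oxygen of the carbonate group; C7, at the other end of the triple bond, carries one hydrogen. B9 carries two methyl groups and H9. The step drawn here, read from left to right, is a hydroboration of an alkyne by a free monomeric borane, boron and hydrogen adding to one side over four centres. Partner A is `[CH:7]#[C:4]C(C)(C)OC(=O)OC`, which bears C4 and C7, and partner B is `C[BH:9]C`, which bears H9 and B9.

The drawing fixes the bookkeeping. Two bonds form, C4-B9 and C7-H9, and one breaks, B9-H9, while C4-C7 is triple on the left and double on the right. It leaves several questions open. Is H9 still on B9 at the saddle point? Which partner gives electrons, and what does it cost to bend each one?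

Start with the geometry. The optimised structure has lengths of 1.99 Å for C4-B9 and 2.03 Å for C7-H9 and 1.23 Å for B9-H9 at the transition state. The reactant end has a B9-H9 distance of 1.22 Å at the reactant end of the path. The product end has a C4-B9 distance of 1.57 Å at the product end of the path and a C7-H9 distance of 1.09 Å.

Distances alone raise a further question: how far has each bond come? By bond order is meant the Wiberg bond order in the IAO basis, by charge the IAO charge, at B3LYP-D3(BJ)/def2-SVP. C4-B9 has covered 37% of the way to its product bond order at the transition state, while C7-H9 has covered 6% of the way to its product bond order. B9-H9 has covered 12% of the way to its product bond order. In what sequence do the two new bonds move? Along the path C4-B9 changes before C7-H9, and the path has a single stage. Where does the saddle point lie between the two ends? This is an early transition state, and the three forming and breaking bonds have made 18% of their change in bond order on average at the transition state.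

Now the electrons. Partner A has given up 0.23 e of charge at the transition state, and partner B has taken up 0.23 e of charge at the transition state. The frontier orbitals can be set beside that: the gap from the HOMO of partner A to the LUMO of partner B at B3LYP-D3(BJ)/def2-SVP, 6.7 eV, is smaller than the gap from the HOMO of partner B to the LUMO of partner A at B3LYP-D3(BJ)/def2-SVP, 8.9 eV.

Next comes the cost. What follows is electronic energy at B3LYP-D3(BJ)/def2-TZVP on geometries from B3LYP-D3(BJ)/def2-SVP in the gas phase, with each barrier counted from the separated molecules, wherever nothing else is named. For the bending of the partners, the electronic distortion energy of partner B at B3LYP-D3(BJ)/def2-SVP in the gas phase, 13.7 kcal/mol, is larger than that of partner A, 5.2 kcal/mol. Their contact brings an electronic interaction energy of -17.7 kcal/mol between the two distorted partners at the transition state at B3LYP-D3(BJ)/def2-SVP in the gas phase.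

How high is the climb, then? The calculation gives a barrier of 4.7 kcal/mol above the separated molecules, in electronic energy at B3LYP-D3(BJ)/def2-TZVP//B3LYP-D3(BJ)/def2-SVP in the gas phase. And where does the step end? It ends at a reaction energy of -48.4 kcal/mol between the separate, relaxed molecules of the two sides, in electronic energy at B3LYP-D3(BJ)/def2-TZVP//B3LYP-D3(BJ)/def2-SVP in the gas phase.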